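Let me set out what the forecaster could see, and what not. It had the two structures, the list of bonds that change, the level and the medium. It had no number from the calculation. I start from the same place.

The reactant is `C[NH:8][C:3](=[O:6])/[C:2](O)=[CH:4]\O`. The product is `C[NH:8][CH:4](O)[C:2](O)=[C:3]=[O:6]`. I read the labels off slowly. N8 carries a methyl group and one hydrogen. It is bonded to C3, the carbonyl carbon, whose oxygen is O6. C3 is joined to C2, which bears a hydroxyl group. C2 is doubly bonded to C4, and C4 bears a hydroxyl group and a hydrogen.

What has to happen? N8-C4 forms. N8-C3 breaks. C2-C4 drops to a single bond. C3-C2 rises to a double bond. The nitrogen walks from one end of a three-carbon unit to the other end. N8, C3, C2 and C4 make a ring of four at the transition state. O6 hangs outside that ring.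

Now the forecast, told briefly. The forecaster reasoned that a nitrogen bridging the two ends of the three-carbon unit would pass through a cramped four-centre arrangement. It thought such a shift would be electronically poorly matched. It argued that the substituents would give little help. It expected the conjugation of N8 with the carbonyl group to be given up completely. The forecaster pictured the product's cumulated carbon unit as poorly stabilised, so the reaction should cost energy. From that cost the forecaster inferred that the saddle point would lie toward the product side. It expected the breaking bond to be largely gone there, and the forming bond should by then be fairly well developed. The forming bond should, in the forecaster's view, be the shorter of the two. The barrier was expected to be high, since the forecaster thought that both the four-centre shift and the energy cost would feed into it.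

I commit to geometry before anything else. I take the forming bond. The optimised saddle point has N8-C4 at 2.04 Å at the transition state. At the finish of the walk stands N8-C4 at 1.44 Å at the product end of the path. On this distance, the blind forecast of 1.90 Å for N8-C4 at the transition state was 0.14 Å too short, which counts as a hit.

Next the bond that breaks. The path starts with N8-C3 at 1.35 Å at the reactant end of the path. At the saddle point I find N8-C3 at 1.51 Å at the transition state. The forecast of 2.05 Å for N8-C3 was 0.54 Å too long. Side by side, N8-C3 at the transition state, 1.51 Å, is shorter than N8-C4, 2.04 Å. The forecast that the forming bond would be the shorter of the two does not hold.

Lengths are one measure. Bond orders are another, and I need a convention for them: the bond orders are of Wiberg's kind, in the IAO basis and the charges are IAO charges, at B3LYP-D3(BJ)/def2-SVP. The nitrogen's two contacts come out as an N8-C4 bond order of 0.43 at the transition state and an N8-C3 bond order of 0.85. The carbon chain shows a C2-C4 bond order of 1.17 and a C3-C2 bond order of 1.32. Outside the ring there is a C3-O6 bond order of 1.62.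

How far has each bond come along its own change? N8-C4 stands at 41% of its change in bond order. N8-C3 stands at 34% of its change in bond order. For the pair, the two forming and breaking bonds have made 37% of their change in bond order on average. Where on the path does the saddle point sit, then? The blind forecast that the transition state would be late does not hold: the saddle point is early.

A quick look at the charges, each atom against itself. C4 goes from -0.01 e on C4 at the reactant end of the path to 0.20 e on C4 at the transition state. N8 goes from -0.31 e on N8 at the reactant end of the path to -0.29 e on N8 at the transition state.

Now the energies. I fix the convention once: barriers are counted from the minimum at the reactant end of the path; unless something else is named they are given in electronic energy, in the gas phase, at ωB97M-V/def2-TZVP//B3LYP-D3(BJ)/def2-SVP. The two ends of the path are separated by a reaction energy of 35.7 kcal/mol in electronic energy between the minima at the two ends of the path at ωB97M-V/def2-TZVP//B3LYP-D3(BJ)/def2-SVP in the gas phase. Then the height of the saddle point. One functional yields a barrier in electronic energy above the minimum at the reactant end of the path at B3LYP-D3(BJ)/def2-SVP in the gas phase that comes to 62.3 kcal/mol. A second yields a barrier in electronic energy above the minimum at the reactant end of the path at M06-2X/def2-TZVP//B3LYP-D3(BJ)/def2-SVP in the gas phase that comes to 63.3 kcal/mol. The reference calculation has a barrier in electronic energy above the minimum at the reactant end of the path at ωB97M-V/def2-TZVP//B3LYP-D3(BJ)/def2-SVP in the gas phase that comes to 61.5 kcal/mol. As to that height, the blind forecast of 50.0 kcal/mol for the barrier in electronic energy above the minimum at the reactant end of the path at ωB97M-V/def2-TZVP//B3LYP-D3(BJ)/def2-SVP in the gas phase was 11.5 kcal/mol too low.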